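`CS[CH:2]=[C:5]=O.C[C:1]1=[CH:4]C1`

The bonds to be made and broken are those of the four labelled carbons C1, C2, C4 and C5 in `CS[CH:2]=[C:5]=O.C[C:1]1=[CH:4]C1>>CS[C@@H:2]1[C:5](=O)[C@H:4]2C[C@@:1]12C`. As drawn, from left to right, this step is a [2+2] cycloaddition of a ketene with an alkene to a cyclobutanone. C2-C1 forms and C5-C4 forms, each joining a carbon of one molecule to a carbon of the other. C2-C5 drops to a single bond and C4-C1 drops to a single bond, and no bond breaks outright. The left side holds two molecules. The ketene carries a methylthio group on C2, and C5 is its carbonyl carbon. The alkene is a three-membered ring with one double bond, and a methylene group closes that ring. A methyl group sits on C1 and a hydrogen on C4. The right side holds one molecule, a cyclobutanone fused to a three-membered ring along a shared bond. As drawn, C2, C1 and C4 are stereocentres of the product, with the methylthio group on C2 and the methyl group on C1 at neighbouring ring atoms. In this class two molecules become one; both reaction energies are taken between the separate, relaxed molecules of the two sides, the reactant side's energy being taken off the product side's; the level is B3LYP-D3(BJ)/def2-SVP in the gas phase, for geometries and harmonic frequencies too. This step's reaction energy: -51.7 kcal/mol in electronic energy, -46.8 kcal/mol with zero-point energy; the correction is +4.9 kcal/mol. Every vibration keeps some energy even at absolute zero, its zero-point energy; two molecules end as one, so free motion has turned into further vibrations, and the product side holds more zero-point energy. For the 22,029 computed steps of whatever class in which two molecules become one, the largest with 28 non-hydrogen atoms, the median correction is +4.5 kcal/mol, four in five from +3.4 kcal/mol to +5.6 kcal/mol; for a similar step of a class not counted here: add 4.5 kcal/mol to its electronic reaction energy; margin 1.1 kcal/mol. That margin comes from the classes counted, most of them cycloadditions, and holds less often outside them. The 85 steps counted for this class have their median correction at +4.1 kcal/mol, and four in five of the corrections lie between +3.5 kcal/mol and +5.0 kcal/mol; this step's own correction lies inside that range. To estimate the reaction energy with zero-point energy of a further step of this class, add 4.1 kcal/mol to its electronic reaction energy and allow 0.9 kcal/mol, as far as that range reaches from the median; such a margin covers the correction alone and says nothing of how accurate either reaction energy is. The coarser rule, worked on this step, gives -47.2 kcal/mol where the calculation has -46.8 kcal/mol: 0.4 kcal/mol apart, inside the coarser rule's margin of 1.1 kcal/mol. The class's rule on this step: -51.7 kcal/mol plus 4.1 kcal/mol gives -47.6 kcal/mol, 0.8 kcal/mol from the computed -46.8 kcal/mol, inside the class's margin of 0.9 kcal/mol; here the coarser rule comes nearer.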